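`Cl[c:2]1o[cH:3][cH:8][cH:1]1.C1COC([CH:7]=[O:6])O1`

Six reacting atoms make up the ring in which the bonds change: C2, C1, C8 and C3 of the diene `Clc1ccco1`, with C7 and O6 of the aldehyde `O=CC1OCCO1`. Drawn with its labels, the reaction is `Cl[c:2]1o[cH:3][cH:8][cH:1]1.C1COC([CH:7]=[O:6])O1>>Cl[C@@:2]12O[C@@H:3]([CH:8]=[CH:1]1)[O:6][C@H:7]2C1OCCO1`. Two bonds form, C2-C7 and C3-O6, while C1-C8 rises to a double bond and C1-C2, C3-C8 and C7-O6 drop to single bonds. The second reaction joins the same diene to the aldehyde `COC(C=O)OC`, and the transition state is endo in each case.

The one change is the group on C7. In the 1,3-dioxolan-2-yl member, the two oxygens on the carbon attached to C7 are tied into a five-membered ring; in the dimethoxymethyl member, they belong to two separate methoxy groups. This group sits directly on a reacting atom: C7 is one end of the forming bond C2-C7. What does this change do to the barrier? What happens at C2-C7, the bond that ends at the altered carbon, and what happens at C3-O6, the bond that ends at the carbonyl oxygen?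

What follows is electronic energy at ωB97M-V/def2-TZVP on geometries from B3LYP-D3(BJ)/def2-SVP in the gas phase, with each barrier counted from the separated molecules, wherever nothing else is named. In the calculation, from the 1,3-dioxolan-2-yl member to the dimethoxymethyl member the barrier in electronic energy above the separated molecules at ωB97M-V/def2-TZVP//B3LYP-D3(BJ)/def2-SVP in the gas phase goes up by 3.7 kcal/mol, from 17.7 kcal/mol to 21.4 kcal/mol. The two barriers also stand side by side at a second level: the barrier in electronic energy above the separated molecules at B3LYP-D3(BJ)/def2-SVP in the gas phase for the dimethoxymethyl member, 19.8 kcal/mol, is higher than that for the 1,3-dioxolan-2-yl member, 14.5 kcal/mol.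

Now the two saddle points, starting at the bond that ends on C7. C2-C7 at the transition state of the dimethoxymethyl member, 1.91 Å, is longer than that bond at the transition state of the 1,3-dioxolan-2-yl member, 1.84 Å. At the other end of the carbonyl group, C3-O6 closes onto O6. C3-O6 at the transition state of the dimethoxymethyl member, 1.99 Å, is shorter than that bond at the transition state of the 1,3-dioxolan-2-yl member, 2.07 Å.

How far has each of the two bonds come? Here the bond orders are of Wiberg's kind, in the IAO basis, at B3LYP-D3(BJ)/def2-SVP. On the shares of change, the two members are about the same in the share of its change in bond order that C2-C7 has made and the share of its change in bond order that C3-O6 has made, all at the transition state. Looking at one saddle point alone, at the transition state of the 1,3-dioxolan-2-yl member, C3-O6 is less advanced than C2-C7. Where along the path do the two saddle points stand? The transition state is central in both members. Where the step ends is a further point of comparison: the reaction energy in electronic energy between the separate, relaxed molecules of the two sides at ωB97M-V/def2-TZVP//B3LYP-D3(BJ)/def2-SVP in the gas phase for the 1,3-dioxolan-2-yl member, -5.0 kcal/mol, is lower than that for the dimethoxymethyl member, -2.2 kcal/mol.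

And the C2-C7 distance at the transition state: does it go along with the barrier?

In this pair the lower barrier in electronic energy above the separated molecules at ωB97M-V/def2-TZVP//B3LYP-D3(BJ)/def2-SVP in the gas phase goes with the shorter C2-C7 distance at the transition state.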